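`C[C@H](C[CH3:4])/[CH:7]=[NH+:9]\[CH-:5]N` and `C[C:6](=[CH2:13])/[C:12](N)=[CH:8]/O` are the starting structures of the first reaction and the second reaction. The first molecule is an open chain with two formal charges. The nitrogen N9 carries the positive charge and one hydrogen; it is doubly bonded to C7 and singly bonded to C5. C5 carries the negative charge, one hydrogen and a primary amino group. The unit of C7, N9 and C5 is an azomethine ylide. On its other side C7 is joined to a stereocentre, a carbon that bears a methyl group and an ethyl group. C4 is the terminal carbon of that ethyl group, and H4 is one of its three hydrogen atoms. The chain from C5 through N9, C7, the stereocentre and the methylene carbon to C4 counts six atoms. The product is `CC1C[CH2:4][CH:5](N)[NH:9][CH2:7]1`. Two bonds form and one breaks. C5-C4 forms and joins the two ends of the six-atom chain. C4-H4 breaks and C7-H4 forms: the hydrogen ends on the carbon that was doubly bonded to nitrogen. C7-N9 drops to a single bond. Both formal charges are gone in the product. What results is a saturated six-membered ring with one nitrogen in it, a piperidine. The amino group stands on C5, next to N9, and the methyl group stands on the carbon next to C7. At the saddle point the reacting atoms C4, H4, C7, N9 and C5 form a ring of five atoms.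

The second molecule is neutral: a conjugated diene of four carbon atoms, C13, C6, C12 and C8. C13 is a methylene end, doubly bonded to C6, which bears a methyl group. C6 is singly bonded to C12, which bears a primary amino group. C12 is doubly bonded to C8, which carries one hydrogen and a hydroxyl group. The product is `C[C:6]1=[C:12](N)[C@H:8](O)[CH2:13]1`. One bond forms and none breaks. C8-C13 forms between the two ends of the diene. C6-C13 drops to a single bond, C12-C8 drops to a single bond, and C12-C6 rises to a double bond. What results is a four-membered ring with one double bond, a cyclobutene. The methyl group and the amino group stand on C6 and C12, the two carbons of the ring's double bond. C8 keeps its hydrogen and its hydroxyl group and is a stereocentre in the product. Every hydrogen atom stays on the atom that held it at the start. At the saddle point the reacting atoms C8, C12, C6 and C13 form a ring of four atoms.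

The drawings show several things in common. Each reaction starts from one open chain and closes it by a new carbon-carbon bond. Each molecule bears a methyl group and a primary amino group, and both groups pass unchanged into the product. The drawings also show much that is unlike. The first reaction starts from a molecule with two formal charges and the second reaction from a neutral one. The first reaction places a nitrogen atom in the new ring, whereas the ring of the second reaction consists of carbon alone and nitrogen and oxygen stay outside it. The first reaction has a stereocentre from the start; the second reaction makes one. Read off the bonds that change, one or more of the bonds that form or break in the first reaction end at a hydrogen atom, in the second reaction none does; both start from one molecule and end as one.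

Each barrier is counted from the minimum at the reactant end of the path; all stand at ωB97M-V/def2-TZVP on geometries from B3LYP-D3(BJ)/def2-SVP in the gas phase. Zero-point and thermal terms come from a frequency calculation at B3LYP-D3(BJ)/def2-SVP, at 298.15 K. The barrier of the first reaction, kind by kind, in kcal/mol: 37.5 (electronic energy), 35.0 (with zero-point energy), 34.3 (enthalpy), 36.2 (free energy, harmonic, 1 atm), 35.9 (free energy, low modes after Grimme, 1 M). The barrier of the second reaction, kind by kind, in kcal/mol: 32.9 (electronic energy), 32.0 (with zero-point energy), 31.6 (enthalpy), 32.7 (free energy, harmonic, 1 atm), 32.5 (free energy, low modes after Grimme, 1 M). Moving the standard state from 1 atm to 1 M leaves both free-energy barriers as they are: in each reaction one species goes in and one saddle point comes out. The low modes' treatment after Grimme moves the first reaction's barrier by about -0.4 and the second's by about -0.2 kcal/mol in the last step, apart from the standard state.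

Between the ring closure with a hydrogen shift and the ring closure of the diene, the first reaction's barrier is the higher in both: by 4.6 kcal/mol in electronic energy and by 3.4 kcal/mol in free energy (low modes after Grimme, 1 M), a gap narrower by 1.2 kcal/mol. H4 leaves the carbon C4 and arrives at the carbon C7, and among the 830 reactions from one molecule, where a hydrogen goes from carbon to carbon, the zero-point step has a median of -3.7 and its first and last tenth at -5.2 and -2.7 kcal/mol: the first reaction's, -2.5 kcal/mol, lies above the last. Carbon atoms alone, C8, C12, C6 and C13, make up the ring of four reacting atoms in the diene, and the second reaction's zero-point step, -0.9 kcal/mol, lies between the first and the last tenth of the 2,894 reactions from one molecule with no hydrogen among the atoms whose bonds form or break, whose changing bonds close a ring of four: median -1.9, first and last tenth -3.3 and -0.8 kcal/mol. For the azomethine ylide and the diene in turn, zero-point energy shifts the first reaction's barrier by -2.5 and the second reaction's by -0.9 kcal/mol; 1.6 kcal/mol lies between the two steps, and the lower one is the first reaction's. Every hydrogen atom of either starting molecule is held by one bond to carbon, nitrogen or oxygen, and the first reaction has fourteen modes above 2,500 cm-1 in the reactant and thirteen at the saddle point; the second has nine and nine; in both the first count equals the number of bonds to hydrogen atoms. C4-H4 is the bond to hydrogen that breaks, and of the two zero-point steps the modes above 2,500 cm-1 give -4.3 in the first reaction and -0.3 kcal/mol in the second, 4.0 kcal/mol apart, the lower in the first reaction; all other modes together give +1.8 in the first and -0.6 kcal/mol in the second. Beside other couples of reactions in which one member alone moves a hydrogen, as in 79 of 100 pairs of this kind, the reaction with a hydrogen among the atoms whose bonds form or break has the lower zero-point step. The modes above 2,500 cm-1 are the stretches of the bonds to hydrogen; in the first reaction the one such bond that breaks has no stretch of that kind at the saddle point: it has become the motion over the barrier, which carries no zero-point energy: so the first reaction's barrier with zero-point energy falls.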